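`[N-:5]=[N+:1]=[O:7].C=CCN1C(=O)[CH:6]=[CH:4]C1=O>>C=CCN1C(=O)[C@H:6]2[O:7][N:1]=[N:5][C@H:4]2C1=O` shows two molecules: a linear triatomic chain of two nitrogen atoms and a terminal oxygen atom, and a five-membered cyclic imide that bears an allyl group on its ring nitrogen and holds a carbon-carbon double bond between its two carbonyl groups. Two bonds form, O7-C6 and N5-C4, and they fuse a new five-membered ring onto the imide ring. In the calculation, at the reactant end of the path the two partners lie side by side in one complex.

In e, and in the order reactant end of the path, transition state, product end, the labelled atoms bear these IAO charges, at B3LYP-D3(BJ)/def2-SVP: O7 -0.30, -0.26, -0.26; N1 0.47, 0.30, 0.10; N5 -0.16, -0.13, -0.12; C6 -0.16, -0.11, 0.00; C4 -0.17, -0.18, -0.11. N1 is the central atom of the triatomic chain, drawn with a formal positive charge between the terminal nitrogen atom and the oxygen atom; in the product it is a ring nitrogen atom with a single bond to oxygen and a double bond to nitrogen. According to the computed charges, on the way to the transition state N1 has become more negative by 0.17 e: the largest such shift among the labelled atoms.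

Again reactant end, transition state, product end of the path: the Wiberg orders (IAO basis, at B3LYP-D3(BJ)/def2-SVP) of the bonds that change: O7-C6 0.00, 0.36, 0.94; N5-C4 0.00, 0.45, 0.97; O7-N1 1.53, 1.39, 1.02; C6-C4 1.86, 1.41, 0.98; N5-N1 2.37, 2.09, 1.94. The synchronicity at the transition state is 0.91: it is counted only over the bonds that form or break (O7-C6 and N5-C4), not over those that only change their order, and 1 would mean that all of them have gone through the same share of their change in bond order. N5-C4 joins the terminal nitrogen atom of the chain to one carbon atom of the ring double bond, a carbon atom that has a carbonyl group as its neighbour. In the mode that belongs to the single imaginary frequency of 486i cm-1 at the transition state, N5-C4 has the largest share of the stretching of the two forming bonds: 60%. The Wiberg orders of an atom's own changing bonds, summed at the reactant end of the path, then at the transition state, then at the product end: N1 (O7-N1 and N5-N1): 3.90, 3.48, 2.96, with a value at the transition state that is neither its lowest nor its highest by as much as 0.10. For the closure of the ring of five reacting atoms at the transition state, the calculation gives a barrier of 29.3 kcal/mol in electronic energy above the separated molecules at ωB97M-V/def2-TZVP//B3LYP-D3(BJ)/def2-SVP in the gas phase.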